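Exam question: how high is the barrier of the step below, how long are the two changing bonds to silicon at the transition state, and where on the path does that transition state lie?

The forecaster could see the structures, the bonds that change, the level and the medium; it could see no energy, no length and no other number of the calculation. The step as drawn is `CC/[C:7](=[CH:3]/[CH:2]=[N:6]/C)[O:1][SiH:4](C)C>>CC[C:7](/[CH:3]=[CH:2]\[N:6](C)[SiH:4](C)C)=[O:1]`. In the reactant Si4 sits on O1, and O1 sits on C7. C7 is double-bonded to C3, C3 is single-bonded to C2, and C2 is double-bonded to N6. Si4 also carries one hydrogen and two methyl groups, N6 carries a methyl group, and C7 carries an ethyl group. The bond N6-Si4 forms and the bond O1-Si4 breaks. In the same step, as drawn, C7-O1 rises to a double bond and C2-C3 rises to a double bond, while C3-C7 and N6-C2 each drop to a single bond.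

The step drawn here, read from left to right, is a 1,5-shift of a silyl group from oxygen to nitrogen.

The forecaster pictured a single concerted shift with no ionization on the way. The forecaster expected silicon to be bound to oxygen and nitrogen at once at the transition state. The forecaster reasoned that silicon would tolerate this well by expanding its coordination. The forecaster inferred its figure for the barrier from what cyclic silyl shifts of this kind should require. The forecaster argued that a carbonyl conjugated through a carbon-carbon double bond to an amino nitrogen should be a comfortable arrangement. The forecaster assumed that the silicon-oxygen bond was the stronger of the two bonds to silicon. These two effects should roughly cancel, and reactant and product should then lie close in energy. The transition state should therefore sit roughly midway along the path. Both partial bonds should be stretched by a comparable fraction. The forecaster expected the silicon-nitrogen bond to be the longer of the two at that point.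

Now to the calculation, and to the energy. Barriers are counted from the minimum at the reactant end of the path; unless something else is named they are given in electronic energy, in the gas phase, at ωB97M-V/def2-TZVP//B3LYP-D3(BJ)/def2-SVP. For the overall change the calculation gives a reaction energy of -0.9 kcal/mol in electronic energy between the minima at the two ends of the path at ωB97M-V/def2-TZVP//B3LYP-D3(BJ)/def2-SVP in the gas phase. The step itself costs a 2.6 kcal/mol barrier in electronic energy above the minimum at the reactant end of the path at ωB97M-V/def2-TZVP//B3LYP-D3(BJ)/def2-SVP in the gas phase. The blind forecast of 24.0 kcal/mol for the barrier in electronic energy above the minimum at the reactant end of the path at ωB97M-V/def2-TZVP//B3LYP-D3(BJ)/def2-SVP in the gas phase lies 21.4 kcal/mol over the calculated value.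

The geometry comes next, beginning with the bond that breaks. The optimised reactant has O1-Si4 measuring 1.72 Å at the reactant end of the path. Next on the path comes O1-Si4 measuring 1.87 Å at the transition state. The forecast of 2.05 Å for O1-Si4 is 0.18 Å longer than the calculated value. The saddle point of the step also holds the new bond, with N6-Si4 measuring 2.03 Å. The forecast of 2.15 Å for N6-Si4 is 0.12 Å longer than the calculated value and counts as a hit. The path then ends with N6-Si4 measuring 1.84 Å at the product end of the path.

The electronic side of the shift remains. By bond order is meant the Wiberg bond order in the IAO basis, by charge the IAO charge, at B3LYP-D3(BJ)/def2-SVP. The migrating atom comes with Si4 with a charge of 1.14 e at the reactant end of the path and then Si4 with a charge of 1.08 e at the transition state. The atom it departs from has O1 with a charge of -0.54 e at the reactant end of the path and then O1 with a charge of -0.50 e at the transition state. The atom it travels to has N6 with a charge of -0.27 e at the reactant end of the path and then N6 with a charge of -0.28 e at the transition state.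

The two bonds to silicon show an N6-Si4 bond order of 0.50 and an O1-Si4 bond order of 0.49. At the oxygen end of the carbon framework the structure has a C7-O1 bond order of 1.32 and a C3-C7 bond order of 1.44. At the nitrogen end it has a C2-C3 bond order of 1.29 and an N6-C2 bond order of 1.59.

How far have the two bonds to silicon come? N6-Si4 stands at 61% of its change in bond order. O1-Si4 stands at 37% of its change in bond order. On average the two forming and breaking bonds stand at 49% of their change in bond order. The blind forecast that the transition state would be central holds: the transition state is central.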